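`CO[c:8]1[cH:6][cH:1]o[cH:9]1.COC[CH:5]=[O:3]`

The ring in which the bonds change at the transition state has six atoms: C1, C6, C8 and C9 from one molecule, O3 and C5 from the other. The ring-bearing partner, `CO[c:8]1[cH:6][cH:1]o[cH:9]1`, is a furan. Its ring oxygen is bonded to C1 and C9, and each of these two carbons carries one hydrogen. C1 is joined to C6, C6 to C8, and C8 to C9. C8 bears a methoxy group, so the substituent of the furan stands directly next to C9 and two bonds away from C1. C6 carries a hydrogen. The other partner, `COC[CH:5]=[O:3]`, is methoxyacetaldehyde. Its carbonyl group consists of C5 and O3, and C5 carries one hydrogen and a methoxymethyl group, so that substituent sits on a reacting atom itself.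

Two bonds form and none breaks. C1-C5 forms, joining a furan carbon to the aldehyde carbon. C9-O3 forms, joining the other furan carbon to the aldehyde oxygen. C5-O3 drops to a single bond. Within the furan, C6-C8 rises to a double bond. C1-C6 drops to a single bond. C8-C9 drops to a single bond.

The product, `COC[C@@H:5]1[O:3][C@@H:9]2O[C@H:1]1[CH:6]=[C:8]2OC`, is a bridged bicycle with C1 and C9 as its bridgeheads. Three bridges link them: the furan oxygen, the pair C6 and C8, and the pair C5 and O3. The methoxy group remains on C8, now a carbon of the ring's double bond and a neighbour of bridgehead C9. The methoxymethyl group remains on C5, which is bonded to C1 and O3. C9 carries two oxygens, the furan oxygen and O3. The structure as drawn has three stereocentres: C1, C5 and C9.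

As drawn, this reaction is a hetero-Diels-Alder reaction of a diene with a heterodienophile; a card of that class is counted over 32 such reactions that we have computed ourselves, each with a path that joins its two ends; all of them are computed here along the path that takes the exo approach, and pair a furan with an aliphatic aldehyde. A barrier counts from the separated molecules; all energies are electronic, at ωB97M-V/def2-TZVP//B3LYP-D3(BJ)/def2-SVP in the gas phase. Eight of ten barriers of the card lie between 15.7 kcal/mol and 29.3 kcal/mol; the median is 26.4 kcal/mol. With each member left out in turn, the median of the others misses its barrier by 4.7 kcal/mol on the mean and comes within two kcal/mol for 38% of them. Left out in its turn, this reaction is given 26.5 kcal/mol. The calculation gives a barrier of 23.0 kcal/mol. This barrier lies inside the span in which eight of ten of the card's barriers lie. The estimate came out 3.5 kcal/mol too high, a miss smaller than the card's mean error of 4.7 kcal/mol. At the saddle point, C1-C5: between 1.82 Å and 1.96 Å in eight of ten of the card's reactions, 1.87 Å by the card's estimate, 1.84 Å in the calculation; C9-O3: between 1.90 Å and 2.10 Å in eight of ten of the card's reactions, 2.01 Å by the card's estimate, 2.06 Å in the calculation. Judged by how far the bond changes have come, the transition state is central.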